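What happens to the atoms in this fluorophenyl ketone when its silicon group moves, and what should I allow for on the barrier of a step like it?

Let's start with what sits at the reacting atoms in the drawing, `C[SiH:9](C)[CH2:7][C:5](c1ccccc1F)=[O:6]>>C[SiH:9](C)[O:6][C:5](c1ccccc1F)=[CH2:7]`. On the left, Si9 bears two methyl groups and one hydrogen, and its fourth bond goes to the methylene carbon C7. C7 bears two hydrogens and is bonded to the carbonyl carbon C5. C5 is double-bonded to O6 and also carries an ortho-fluorophenyl group, with the fluorine on the ring carbon next to the one attached to C5. O6 has no substituent beyond C5.

As drawn, from left to right, this step is a 1,3-shift of a silyl group from carbon to oxygen.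

Now take the bonds one at a time, and keep your eye on the four that involve Si9, C7, C5 and O6. Si9-C7 breaks, and Si9-O6 forms. C7-C5 rises to a double bond, while C5-O6 drops to a single bond. That makes four changes in all: one bond forms, one breaks, and two change their order. The two methyl groups and the hydrogen stay on silicon throughout, and the fluorophenyl group stays on C5. Neither side of the drawing has a formal charge on any atom.

What is new in the product, `[CH2:7]=[C:5]([O:6][SiH:9](C)C)c1ccccc1F`, is an oxygen bridge between silicon and C5, along with a terminal methylene group, C7, double-bonded to C5.

Counted from the reactant at its lowest located minimum: electronic energies, gas phase, geometries from B3LYP-D3(BJ)/def2-SVP throughout. 33.1 kcal/mol at B3LYP-D3(BJ)/def2-SVP, 30.6 kcal/mol at B3LYP-D3(BJ)/def2-TZVP: this step's barrier moves by -2.5 kcal/mol between the two. In its class, 118 steps computed alike, the same change comes to -1.6 kcal/mol in the median and to between -2.1 kcal/mol and -1.2 kcal/mol in eight of ten: this step lies under the lower end of that span. The barrier at B3LYP-D3(BJ)/def2-SVP with the class's median added came within 0.5 kcal/mol of the barrier at B3LYP-D3(BJ)/def2-TZVP in eight of ten or more of these steps: allow for as much on a next step of the class. For this step the sum did not come within the allowance: 31.5 kcal/mol, 0.9 kcal/mol from its barrier at B3LYP-D3(BJ)/def2-TZVP; taken as it is, the barrier at B3LYP-D3(BJ)/def2-SVP misses that at B3LYP-D3(BJ)/def2-TZVP by 2.5 kcal/mol; this step is itself among the 118 steps counted.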